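How high is the barrier for `C[N+:2](=[CH2:9])[N-:6]C(=O)C(F)(F)F.NC(=O)[CH:1]=[CH2:4]>>C[N:2]1[CH2:9][C@@H:1](C(N)=O)[CH2:4][N:6]1C(=O)C(F)(F)F`, and what does its transition state look like?

Let me begin where the forecaster began. The forecaster thought of the trifluoroacetyl group on N6: that group should pull the negative charge into its carbonyl, and the trifluoromethyl group should pull further, so N6 should be a weaker donor. The forecaster reasoned that the alkene should be electron-poor, and that the main flow of electrons should still run from the dipole into the alkene. It expected that flow to be weakened on the dipole side, which should push the barrier above that of a bare azomethine imine.

Next the forecaster turned to the two contacts. It reasoned that N6 should be the nucleophilic end and that C4 should be the electrophilic carbon, so N6-C4 should be the shorter forming bond. It expected C9-C1 to be the longer one because C1 bears the amide group and should be less polarized toward this pairing. Finally, it reasoned that this ring closure should release energy with modest charge transfer, so the transition state should be early.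

Now keep the drawing in front of you, and we will go through it slowly.

As drawn, from left to right, this step is a 1,3-dipolar cycloaddition of an azomethine imine to an alkene.

Partner A is `[CH2:9]=[N+:2](C)[N-:6]C(=O)C(F)(F)F`, which bears N2, N6 and C9, and partner B is `[CH2:4]=[CH:1]C(N)=O`, which bears C1 and C4.

In the first molecule, C9 is a methylene end joined to N2 by a double bond, and N2 carries the methyl group and the formal positive charge. N6 carries the formal negative charge. In the second molecule, C1 bears the carbamoyl group and C4 is the unsubstituted methylene end. Two bonds form in this step, C9-C1 and N6-C4. Meanwhile C9-N2 drops to a single bond, and C1-C4 drops to a single bond as well. The product is drawn with a five-membered ring.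

With the atoms in place, we can ask about the energy. The setting, unless another is named: electronic energy, ωB97M-V/def2-TZVP//B3LYP-D3(BJ)/def2-SVP, the gas phase, with a barrier measured from the separated molecules. For the climb to the transition state, the calculation gives an 8.1 kcal/mol barrier at ωB97M-V/def2-TZVP//B3LYP-D3(BJ)/def2-SVP in the gas phase, in electronic energy, above the separated molecules.

The blind forecast of 13.0 kcal/mol for the barrier in electronic energy above the separated molecules at ωB97M-V/def2-TZVP//B3LYP-D3(BJ)/def2-SVP in the gas phase turned out 4.9 kcal/mol too high.

The step as a whole comes with a -46.4 kcal/mol reaction energy at ωB97M-V/def2-TZVP//B3LYP-D3(BJ)/def2-SVP in the gas phase, in electronic energy, between the separate, relaxed molecules of the two sides.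

Next, the frontier orbitals of the two partners. The gap from the HOMO of partner B to the LUMO of partner A at B3LYP-D3(BJ)/def2-SVP, 4.5 eV, is smaller than the gap from the HOMO of partner A to the LUMO of partner B at B3LYP-D3(BJ)/def2-SVP, 5.6 eV. Judged by these gaps alone, the forecaster's guess that electrons would flow mainly from the dipole into the alkene does not hold at this level.

Now follow the path itself. Along the path the bonds change in one stage. The transition state examined here is exo, with the carbonyl of the carbamoyl group s-trans to the C1-C4 double bond. Hold its two forming bonds up to a ruler, one at a time. The optimised structure has a C9-C1 distance of 2.26 Å at the transition state.

The forecast of 2.32 Å for C9-C1 turned out 0.06 Å too long, which counts as a hit.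

Turn to the second forming bond, where the structure has an N6-C4 distance of 2.19 Å.

The forecast of 2.12 Å for N6-C4 turned out 0.07 Å too short, which counts as a hit.

For comparison, the path ends with a C9-C1 distance of 1.57 Å at the product end of the path and an N6-C4 distance of 1.47 Å.

A ruler alone leaves one question open: how far have the bonds come? Here we need one definition: by bond order is meant the Wiberg bond order in the IAO basis, by charge the IAO charge, at B3LYP-D3(BJ)/def2-SVP. The bond order of C9-C1 at the transition state, 0.33, and that of N6-C4, 0.32, are about the same. On the side of the old double bonds, the structure has a bond order of 1.43 for C9-N2 at the transition state and a bond order of 1.52 for C1-C4. C9-C1 stands at 34% of its change in bond order, and N6-C4 stands at 32% of its change in bond order. At the transition state, C9-C1 and N6-C4 are about equally far along, with a synchronicity of 0.98 at the transition state. On average the two forming bonds stand at 33% of their change in bond order at the transition state.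

As to where the transition state stands on the path, the blind forecast that the transition state would be early holds: the transition state is early.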